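`CCC(=O)C[C@@:5]1([O:4]C)[N:8]=[N:7]1`

Look at the reactant with me and start at C5: what do you find on it? C5 carries a methoxy group through O4 and a methylene group, which is joined to the carbonyl carbon of a ketone with an ethyl group on its other side; its two remaining bonds go to N8 and N7. Here is the step as drawn: `CCC(=O)C[C@@:5]1([O:4]C)[N:8]=[N:7]1>>CCC(=O)C[C:5][O:4]C.[N:8]#[N:7]`. As drawn, from left to right, this step is a loss of dinitrogen from a diazirine to a carbene. On the left you have one molecule, with a three-membered ring of C5, N7 and N8 and a double bond between N8 and N7. On the right you have two molecules. One is dinitrogen, made of N8 and N7 alone. The other is the carbene, whose C5 has just two neighbours: O4 and the methylene carbon. Which bonds are gone? Two break, C5-N8 and C5-N7, and the ring goes with them. What is new on the product side? You see a triple bond between N8 and N7, drawn double in the ring. And at C5? The carbene carbon is drawn with no hydrogen, and the ketone carbonyl stands one methylene group away from it. One set of geometries, optimised at B3LYP-D3(BJ)/def2-SVP, serves both levels; the comparison is of electronic energies in the gas phase; each reaction energy is taken between the separate, relaxed molecules of the two sides. The reaction energy of this step is 2.8 kcal/mol at B3LYP-D3(BJ)/def2-SVP, -5.1 kcal/mol at B3LYP-D3(BJ)/def2-TZVP, a shift of -7.9 kcal/mol; so the reaction energy changes sign with the level. Within the class, over 107 counted steps, the median shift is -7.9 kcal/mol, with eight of ten between -8.5 kcal/mol and -7.2 kcal/mol; this step is among those counted and lies inside that span. On a further step of the class, its reaction energy at B3LYP-D3(BJ)/def2-SVP less 7.9 kcal/mol stands for the one at B3LYP-D3(BJ)/def2-TZVP, allowing 0.7 kcal/mol, that span's farthest reach from its median; the margin is on the shift between the two levels alone, not on how accurate either level is. Worked on this step, 2.8 kcal/mol less 7.9 kcal/mol makes -5.1 kcal/mol: the value at B3LYP-D3(BJ)/def2-TZVP, to the tenth.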